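`CC(C)(C)[N:6]=[N+:2]=[N-:4].C/[CH:1]=[CH:7]/C=O`

N6-C7 and N4-C1 are the new bonds that have to form in `CC(C)(C)[N:6]=[N+:2]=[N-:4].C/[CH:1]=[CH:7]/C=O>>CC(C)(C)[N:6]1[N:2]=[N:4][C@H:1](C)[C@H:7]1C=O`; which bonds have to break for them?

The step drawn here, read from left to right, is a 1,3-dipolar cycloaddition of an azide to an alkene.

No bond is drawn as lost outright. Instead, N6-N2 drops to a single bond, and C7-C1 drops to a single bond.

Which molecules meet on the left? One is tert-butyl azide, `CC(C)(C)[N:6]=[N+:2]=[N-:4]`, a chain of three nitrogens with a formal positive charge on N2 and a formal negative charge on N4. The other is crotonaldehyde, `C/[CH:1]=[CH:7]/C=O`, an aldehyde whose carbon-carbon double bond is drawn trans.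

What stands on the right? There is one molecule, `CC(C)(C)[N:6]1[N:2]=[N:4][C@H:1](C)[C@H:7]1C=O`, with a five-membered ring that runs N6, N2, N4, C1, C7 and closes back on N6. It carries no formal charges, and N2 and N4 are joined by a double bond.

What sits at the reacting atoms? N6 bears the tert-butyl group, and N4 bears no substituent. C1 bears a methyl group and a hydrogen, while C7 bears the aldehyde group and a hydrogen. Both C1 and C7 are drawn as stereocentres in the ring.

A reaction energy is the difference between the separate, relaxed molecules of the two sides; both levels are run on one set of geometries, from B3LYP-D3(BJ)/def2-SVP; the comparison is of electronic energies in the gas phase.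

This step's reaction energy reads -22.5 kcal/mol at B3LYP-D3(BJ)/def2-SVP and -26.8 kcal/mol at ωB97M-V/def2-TZVP: the reaction energy shifts by -4.3 kcal/mol.

For this class (636 counted steps), shifts run from -3.9 kcal/mol to -1.6 kcal/mol in eight cases of ten, with a median of -2.8 kcal/mol; among those counted, this step lies under that span.

With a further step of this class in hand, take 2.8 kcal/mol off its reaction energy at B3LYP-D3(BJ)/def2-SVP to estimate the one at ωB97M-V/def2-TZVP, give or take 1.2 kcal/mol, as far as that span reaches from the median; the margin is on the shift between the two levels alone, not on how accurate either level is.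

Applied to this step, the rule turns -22.5 kcal/mol into -25.3 kcal/mol (less 2.8 kcal/mol); at ωB97M-V/def2-TZVP the calculation gives -26.8 kcal/mol; the difference, 1.5 kcal/mol, is outside the margin.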